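Take the drawing: `[Pd+:1]<-1<-2(<-[CH2:5]=[CH2:4]1)(<-[P:3](CC[P:2]2(C(C)C)C(C)C)(C(C)C)C(C)C)[c:6]1ccccc1[C@H]1Cc2c(/C(=N/N=C(N)N)C1)c(C)cnn2>>[Pd+:1]<-1<-2([CH2:4][CH2:5][c:6]31ccccc3[C@H]1Cc3nncc(c3/C(=N/N=C(N)N)C1)C)<-[P:2](C(C)C)(CC[P:3]2(C(C)C)C(C)C)C(C)C`. Walk in from the far end of the start structure. A carbon with two amino groups is double bonded to a nitrogen, that nitrogen is bonded to a second nitrogen, and the second nitrogen is double bonded to a carbon of a six-membered ring. This ring is fused to a pyridazine ring, which carries a methyl group. Continue around the six-membered ring to its stereocentre, which holds a benzene ring. The benzene carbon beside that attachment is C6, and C6 is bonded to Pd1, where your walk ends. Both energies and geometries come from OrbMol v2, which is a neural network potential. At the start Pd1 bears bis(diisopropylphosphino)ethane. What else sits on the metal? The alkene, C4-C5, and you read its hold this way: an arrow in the drawing shows a ligand atom that lends electrons to the metal, and neighbouring carbons with arrows are held side-on as one unit. The complex is a cation with one charge, treated without a counterion.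

What happens to this cation? The drawing shows an insertion of an alkene into a bond between cationic palladium and an aryl carbon. As drawn, C6-C5 forms, Pd1-C5 breaks, Pd1-C6 loosens, Pd1-C4 becomes a plain single bond and C4-C5 drops from a double to a single bond. In the end structure, C4 and C5 form a two-carbon chain between Pd1 and the benzene ring.

Now for what the drawing leaves open. Which atom sits opposite which on the metal? On Pd1, C6 lies opposite P2 at the start and C4 opposite P3 at the end, and no rearranged form was examined. How does the alkene lie at the start? At the start the alkene already lies near the plane of the other ligands, and the cost of turning it from an upright form is not counted. Does C6 leave the metal at the finish? At the end C6 still fills a site on Pd1, and the drawing gives this looser hold as an arrow.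

Watch the new bond first. C6-C5 moves from 2.75 Å at the outset to 2.02 Å at the top and to 1.53 Å at the finish. What of the bonds to the metal? At the outset Pd1-C6 is 2.07 Å, at the top 2.17 Å. Pd1-C5 is 2.35 Å at the outset, 2.32 Å at the top and 2.67 Å at the finish. And the alkene itself? C4-C5 reads 1.42 Å at the top, against 1.35 Å at the outset and 1.52 Å at the finish. What of its other carbon? Pd1-C4 runs from 2.11 Å at the top to 2.05 Å at the finish. And the phosphorus atoms? Pd1-P2 moves from 2.42 Å through 2.32 Å at the top to 2.25 Å. Pd1-P3 moves from 2.28 Å through 2.33 Å at the top to 2.38 Å.

OrbMol v2 aims to copy ωB97M-V/def2-TZVPD; a small network trained at this level on similar steps corrected the electronic energies. And the bill? Barriers count from the first minimum, in gas-phase electronic energy, save where noted. You pay a barrier of 11.1 kcal/mol in electronic energy and a free energy barrier of 12.2 kcal/mol at 298 K and one atmosphere (Grimme's treatment of low modes). A single initial conformer underlies the barrier. What do you get back? The end lies 6.8 kcal/mol below the start in electronic energy. The thermal terms stem from the potential without the correction. In free energy at 298 K, end minus start is -6.0 kcal/mol. The earlier and later steps of the cycle were left out.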